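Let us put on the board what the forecaster could see, and what not. It saw the two reactants, `C[CH3:5]` and `[H]/[N:4]=[N+:1](/C(=C)C)[C-:2]=C`, the single product `C=C(C)[N:1]([C:2](=C)[CH2:5]C)[NH2:4]`, and which bonds change. It saw no number of the calculation.

We read the drawing ourselves. Ethane brings C5 and its hydrogen H5. The other reactant has a positive formal charge on N1 and a negative one on C2, and N1 is drawn with a double bond to N4. In the product C5-C2 is a new bond, N4-H5 is a new bond, and C5-H5 is lost. The reacting atoms C2, N1, N4, H5 and C5 make a ring of five at the transition state.

Now the reasoning from the structures alone. The forecaster reasoned that the hydrogen leaves an unactivated saturated carbon, and that stretching a strong and unpolarised bond should make up a good part of the barrier. It reasoned that vinyl groups on C2 and N1 would stabilise the dipolar reactant by conjugation, and that this would dull the carbon terminus as a nucleophile, but it was mistaken about C2, which bears no vinyl group and is itself an alkene carbon. It expected a further cost from pyramidalising C2 as the carbon-carbon bond is made, again a mistaken premise, since C2 keeps its double bond and is trigonal planar in the product. The forecaster thought that the reaction should release much energy, since a carbon-carbon bond, a bond from nitrogen to hydrogen and a neutral hydrazine would replace the dipole and the bond from carbon to hydrogen. Weighing these, it expected the barrier to remain a demanding one. For the geometry, the forecaster pictured the hydrogen in flight between carbon and nitrogen, and it expected the stretched bond to carbon to be the longer of the two contacts. It expected the transition state to be central.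

Next to this we set the saddle point of the calculation. Around the ring it shows 2.34 Å for C5-C2 and 1.37 Å for N4-H5 and 1.35 Å for C5-H5 at the transition state. Before we speak of bond orders, a word on what they are: the charges are IAO charges and the bond orders are of Wiberg's kind, in the IAO basis, at B3LYP-D3(BJ)/def2-SVP on the data set's geometries. On how far the two bonds to hydrogen have changed: C5-H5 has made 48% of its change in bond order at the transition state, and N4-H5 has made 46% of its change in bond order. For the carbon-carbon contact, C5-C2 has made 33% of its change in bond order. Over the three, on average the three forming and breaking bonds stand at 42% of their change in bond order. The two bonds inside the dipole show a bond order of 1.34 for N1-C2 and a bond order of 1.10 for N1-N4.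

Now we need energies, and the convention comes with them: energies are given in electronic energy at B3LYP-D3/TZVP in the gas phase, unless something else is named, and a barrier is counted from the separate reactants, each as the data set optimised it on its own. The energies are the RGD1 data set's own, at B3LYP-D3/TZVP; the set assigned the saddle point to this reaction with a trained classifier and reports no path followed from it at a DFT level; bond orders and charges are ours, at B3LYP-D3(BJ)/def2-SVP on the data set's geometries. For the climb the calculation gives a 28.8 kcal/mol barrier in electronic energy at B3LYP-D3/TZVP in the gas phase (above the separate reactants, each as the data set optimised it on its own). Across the whole step it gives a reaction energy of -57.6 kcal/mol in electronic energy at B3LYP-D3/TZVP in the gas phase (between the molecules of the two sides, each as the data set optimised it on its own). For the way back it gives an 86.4 kcal/mol reverse barrier in electronic energy at B3LYP-D3/TZVP in the gas phase (above the product as the data set optimised it on its own).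

Then we go item by item. On the height: the blind forecast of 38.0 kcal/mol for the barrier in electronic energy at B3LYP-D3/TZVP in the gas phase (above the separate reactants, each as the data set optimised it on its own) lies 9.2 kcal/mol over the calculated value. On the breaking bond of ethane: the blind forecast of 1.40 Å for C5-H5 at the transition state is 0.05 Å longer than the calculated value and counts as a hit. On the new bond at nitrogen: the forecast of 1.35 Å for N4-H5 is 0.02 Å shorter than the calculated value and counts as a hit. On the look of the saddle point: the blind forecast that the transition state would be central holds: the saddle point is central.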